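`COC(=O)C[C:3]#[N+:8][S-:9].c1coc([C:6]#[CH:1])n1>>COC(=O)C[c:3]1[n:8][s:9][c:6](-c2ncco2)[cH:1]1`

`COC(=O)C[C:3]#[N+:8][S-:9].c1ccc([C:6]#[CH:1])nc1>>COC(=O)C[c:3]1[n:8][s:9][c:6](-c2ccccn2)[cH:1]1`

Read from left to right, both reactions drawn here are of one class: each is a 1,3-dipolar cycloaddition of a nitrile sulfide to an alkyne.

The two structures differ at one place, the ring carried by C6: the oxazol-2-yl member has an oxazol-2-yl group there, the 2-pyridyl member a 2-pyridyl group. The nitrile sulfide is the same molecule in both reactions. It is a chain of C3, N8 and S9, with a triple bond between C3 and N8, a formal positive charge on N8 and a formal negative charge on S9. C3 carries a methylene group, and that methylene group carries a methyl ester group. The other reactant in each member is a terminal alkyne, with a hydrogen on C1 and the ring on C6.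

In both reactions two bonds form, C3-C1 and S9-C6, and none is drawn as breaking. C3-N8 and C1-C6, each drawn triple in the reactants, stand as ring bonds in the products. The changed group sits directly on C6, an atom that gains a bond. It is attached through a ring carbon next to a ring nitrogen. In the oxazol-2-yl group that carbon lies between the ring nitrogen and the ring oxygen. The oxazole ring has five atoms, the pyridine ring six.

Each product is an isothiazole, a five-membered ring of one sulfur, one nitrogen and three carbons. Its ring runs through C3, N8, S9, C6 and C1, where C3 bears the methylene group with its ester, C6 bears the oxazol-2-yl or 2-pyridyl group, and C1 bears its hydrogen.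

No structure is optimised anew for either level: the geometries are those of B3LYP-D3(BJ)/def2-SVP; both members' barriers are counted from the separated molecules; all barriers here are electronic energies in the gas phase; gaps of 1.0 kcal/mol or less are left uncalled.

The oxazol-2-yl member comes to a barrier of 9.7 kcal/mol at M06-2X/def2-TZVP, the 2-pyridyl member to one of 10.8 kcal/mol: the oxazol-2-yl member has the lower barrier, by 1.1 kcal/mol.

For the oxazol-2-yl member the barrier at ωB97M-V/def2-TZVP is 8.3 kcal/mol, for the 2-pyridyl member it is 9.2 kcal/mol; at 0.9 kcal/mol apart the two are too close to call.

The change from M06-2X/def2-TZVP to ωB97M-V/def2-TZVP moves the oxazol-2-yl member's barrier by -1.4 kcal/mol and the 2-pyridyl member's by -1.6 kcal/mol: the gap (the 2-pyridyl member's barrier less the oxazol-2-yl member's) goes from +1.1 kcal/mol to +0.9 kcal/mol and so moves by 0.2 kcal/mol.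

Among 363 counted pairs that 281 reactions of the class form, the sizes of the moves have these medians: 1.9 kcal/mol for a barrier, 0.1 kcal/mol for a gap; for eight of ten gaps the move is 0.4 kcal/mol or less; the order that is called at M06-2X/def2-TZVP, in 131 pairs, stands at ωB97M-V/def2-TZVP in 108, is turned round in none and is too close to call in 23; this pair is one of those counted.

When a further pair of the class is taken up, the gap at ωB97M-V/def2-TZVP is estimated as the gap at M06-2X/def2-TZVP, plus or minus 0.4 kcal/mol in eight cases of ten; the barriers themselves move at least twice as far: 1.9 kcal/mol in the median against 0.1 kcal/mol; what is counted is what the change of level does to a pair's gap, not the error of either level.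

For this pair the gap's move is 0.2 kcal/mol: within the 0.4 kcal/mol that covers eight cases of ten; the oxazol-2-yl member has the lower barrier at M06-2X/def2-TZVP; at ωB97M-V/def2-TZVP the two are too close to call.

How often such an estimate holds was counted on some computed cases of the class; for further cases it may hold less often.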